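I start with what is drawn. The azide `C=C[N:9]=[N+:5]=[N-:2]` carries a vinyl group on N9; N5 sits in the middle, N2 is the free end. The alkyne `COC(=O)[C:4]#[C:6]C(F)(F)F` has the methyl ester group on C4 and the trifluoromethyl group on C6. The product `C=C[n:9]1[n:5][n:2][c:6](C(F)(F)F)[c:4]1C(=O)OC` is a five-membered ring. Two bonds form: N9-C4 closes and N2-C6 closes, in the same step.

What would one expect from that alone? The forecaster reasoned that both groups on the alkyne pull electron density away and should make it a good partner for the azide. It thought that the vinyl group would dampen the azide slightly, and that this should matter less than the alkyne's two groups. It expected a barrier somewhat below that of a plain alkyne with an azide. For the reaction energy the forecaster argued that two pi bonds would be traded for two sigma bonds, and that the alkyne should be a high-lying start. It expected a strongly exothermic step.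

Now I need a convention: the level is ωB97M-V/def2-TZVP//B3LYP-D3(BJ)/def2-SVP in the gas phase and the energies are given in electronic energy, unless something else is named; a barrier is counted from the separated molecules. For the climb to the saddle point the calculation gives a barrier in electronic energy above the separated molecules at ωB97M-V/def2-TZVP//B3LYP-D3(BJ)/def2-SVP in the gas phase that comes to 14.9 kcal/mol. The blind forecast of 14.0 kcal/mol for the barrier in electronic energy above the separated molecules at ωB97M-V/def2-TZVP//B3LYP-D3(BJ)/def2-SVP in the gas phase came out 0.9 kcal/mol too low, which counts as a hit. On the far side of the saddle point lies a reaction energy in electronic energy between the separate, relaxed molecules of the two sides at ωB97M-V/def2-TZVP//B3LYP-D3(BJ)/def2-SVP in the gas phase that comes to -79.5 kcal/mol. As for that energy, the blind forecast of -62.0 kcal/mol for the reaction energy in electronic energy between the separate, relaxed molecules of the two sides at ωB97M-V/def2-TZVP//B3LYP-D3(BJ)/def2-SVP in the gas phase came out 17.5 kcal/mol too high.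

That was one number for the barrier. I go through the kinds of energy. With zero-point energy, going from electronic energy to electronic energy with zero-point energy at B3LYP-D3(BJ)/def2-SVP in the gas phase moves the barrier, counted from the separated molecules, by 0.6 kcal/mol, which counts as about the same. For the enthalpy I find a barrier in enthalpy above the separated molecules at ωB97M-V/def2-TZVP//B3LYP-D3(BJ)/def2-SVP in the gas phase that comes to 15.2 kcal/mol. The free energy of activation is the free energy of the saddle point minus that of the starting molecules, thermal and entropic terms included. Here going from electronic energy to free energy (harmonic, 1 atm) at B3LYP-D3(BJ)/def2-SVP in the gas phase raises the barrier, counted from the separated molecules, by 13.7 kcal/mol. The result is a barrier in free energy (harmonic, 1 atm) above the separated molecules at ωB97M-V/def2-TZVP//B3LYP-D3(BJ)/def2-SVP in the gas phase that comes to 28.7 kcal/mol. I treat the low modes after Grimme and get a barrier in free energy (low modes after Grimme, 1 atm) above the separated molecules at ωB97M-V/def2-TZVP//B3LYP-D3(BJ)/def2-SVP in the gas phase that comes to 29.3 kcal/mol. I change the standard state as well and arrive at a barrier in free energy (low modes after Grimme, 1 M) above the separated molecules at ωB97M-V/def2-TZVP//B3LYP-D3(BJ)/def2-SVP in the gas phase that comes to 27.4 kcal/mol.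

Next, the level. Same geometries throughout: with the saddle point and the minima on both sides kept as optimised at B3LYP-D3(BJ)/def2-SVP, the barrier in electronic energy above the separated molecules in the gas phase comes to 9.3 kcal/mol at B3LYP-D3(BJ)/def2-SVP, 15.0 kcal/mol at B3LYP/6-31G(d), 13.3 kcal/mol at PBE0-D3(BJ)/def2-TZVP, 15.5 kcal/mol at ωB97X-D/6-311+G(d,p) and 14.9 kcal/mol at ωB97M-V/def2-TZVP.

The medium comes at the end. For toluene, going from the gas phase to the SMD (solvation model based on density) continuum model of toluene at B3LYP-D3(BJ)/def2-SVP, in electronic energy, moves the barrier, counted from the separated molecules, by 0.3 kcal/mol, which counts as about the same. For acetonitrile, going from the gas phase to the SMD (solvation model based on density) continuum model of acetonitrile at B3LYP-D3(BJ)/def2-SVP, in electronic energy, moves the barrier, counted from the separated molecules, by 0.9 kcal/mol, which counts as about the same. With the other continuum model, going from the gas phase to a conductor-like polarizable continuum model of acetonitrile at B3LYP-D3(BJ)/def2-SVP, in electronic energy, raises the barrier, counted from the separated molecules, by 1.7 kcal/mol.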